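What did the forecaster have on the board with it? It saw two structures, the bonds that change, the level and the medium, and it saw no number from the calculation. We write the step up as drawn: `C/[N:7]=[N+:9](\C)[N-:1]c1cc(F)cc(F)c1.C[C:8]#[CH:3]>>C[N:7]1[N:9](C)[N:1](c2cc(F)cc(F)c2)[C:8](C)=[CH:3]1`. The step drawn here, read from left to right, is a 1,3-dipolar cycloaddition of an azimine to an alkyne. Partner A is `C/[N:7]=[N+:9](\C)[N-:1]c1cc(F)cc(F)c1`, which bears N1, N7 and N9, and partner B is `[CH:3]#[C:8]C`, which bears C3 and C8.

Let us read the structures atom by atom, unhurried. Three nitrogens form a chain in partner A. N1 bears the difluorophenyl ring and a formal negative charge. N9, in the middle, bears a methyl group and a formal positive charge. N7 bears a methyl group as well and is drawn doubly bound to N9. In partner B, C3 is the terminal alkyne carbon with its hydrogen, and C8 carries the methyl group. Two bonds form, N7-C3 and N1-C8, and they close a five-membered ring of three nitrogens and two carbons. In that ring N7-N9 drops to a single bond, and the carbon-carbon triple bond is drawn as a double bond.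

Now the reasoning from these drawings alone. The forecaster reasoned that the aryl ring should spread the charge of N1 and that the two fluorines should pull further density away. The forecaster judged N1 a muted nucleophile. It pictured C3 as the exposed alkyne carbon and C8 as the carbon burdened by its methyl group. The forecaster expected N7 and C3 to be the more available pair, and it expected N7-C3 to be the shorter forming bond. The forecaster expected N1-C8 to lag and to stay noticeably longer. It reasoned that delocalisation in the dipole and an unactivated alkyne should hold the barrier up, and that a reactive dipole and a strongly exothermic closure should pull it back. The forecaster concluded that the exothermicity and the incomplete bonding should leave a central transition state.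

We turn to the calculation. It locates a saddle point with a single imaginary frequency of 412i cm-1. The path has a single stage. In that mode, N7-C3 makes up 61% of the stretching of the two forming bonds in the imaginary mode, and N1-C8 makes up 39% of the stretching of the two forming bonds in the imaginary mode.

We take the new bonds one at a time. The optimised structure has an N7-C3 distance of 2.00 Å at the transition state, and the forecast of 2.15 Å for N7-C3 came out 0.15 Å too long, which counts as a hit. The path ends with an N7-C3 distance of 1.40 Å at the product end of the path. On the nitrogen that bears the aryl ring, the saddle point shows an N1-C8 distance of 2.24 Å at the transition state. The forecast of 2.35 Å for N1-C8 came out 0.11 Å too long, which counts as a hit. For the same bond the product side has an N1-C8 distance of 1.45 Å at the product end of the path.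

Lengths alone leave the electrons out, so we ask for bond orders. By bond order is meant the Wiberg bond order in the IAO basis, by charge the IAO charge, at B3LYP-D3(BJ)/def2-SVP. The two new bonds stand at a bond order of 0.41 for N7-C3 at the transition state and a bond order of 0.30 for N1-C8. Within the nitrogen chain we find a bond order of 1.29 for N7-N9 and a bond order of 1.26 for N9-N1. Between the alkyne carbons stands a bond order of 2.43 for C3-C8. How far have the new bonds come? N7-C3 stands at 37% of its change in bond order, and N1-C8 stands at 30% of its change in bond order. The two forming bonds have made 34% of their change in bond order on average. The step carries a synchronicity of 0.90 at the transition state. Where on the path does this place the saddle point? The blind forecast that the transition state would be central does not hold: the saddle point is early.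

A glance at the charges comes next, each atom beside itself. At N7 we start from -0.24 e on N7 at the reactant end of the path and arrive at -0.18 e on N7 at the transition state. Its partner C3 starts from -0.28 e on C3 at the reactant end of the path and arrives at -0.21 e on C3 at the transition state. At N1 the pair of values is -0.29 e on N1 at the reactant end of the path and -0.24 e on N1 at the transition state. At C8 it is 0.00 e on C8 at the reactant end of the path and -0.03 e on C8 at the transition state.

That leaves the energies. Energies are given in electronic energy at ωB97M-V/def2-TZVP//B3LYP-D3(BJ)/def2-SVP in the gas phase, unless something else is named, and a barrier is counted from the separated molecules. Across the whole step the calculation gives a reaction energy in electronic energy between the separate, relaxed molecules of the two sides at ωB97M-V/def2-TZVP//B3LYP-D3(BJ)/def2-SVP in the gas phase that comes to -63.9 kcal/mol. What does the climb cost each partner? The electronic distortion energy of partner A at B3LYP-D3(BJ)/def2-SVP in the gas phase, 10.4 kcal/mol, is smaller than that of partner B, 11.8 kcal/mol. The 10.4 kcal/mol of electronic energy to distort partner A, the 11.8 kcal/mol of electronic energy to distort partner B and the electronic interaction energy of -10.2 kcal/mol between them add up to the barrier of 12.0 kcal/mol in electronic energy above the separated molecules at B3LYP-D3(BJ)/def2-SVP in the gas phase. Now the climb that we set out to estimate: the saddle point stands at a barrier of 16.8 kcal/mol in electronic energy above the separated molecules at ωB97M-V/def2-TZVP//B3LYP-D3(BJ)/def2-SVP in the gas phase. The blind forecast of 18.0 kcal/mol for the barrier in electronic energy above the separated molecules at ωB97M-V/def2-TZVP//B3LYP-D3(BJ)/def2-SVP in the gas phase came out 1.2 kcal/mol too high, which counts as a hit.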